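`C/[N:5]=[N+:8](\C)[N-:7]C(=O)C(F)(F)F.COC[CH:4]=[CH2:2]>>COC[C@H:4]1[N:7](C(=O)C(F)(F)F)[N:8](C)[N:5](C)[CH2:2]1`

`C/[N:5]=[N+:8](\C)[N-:7]C(=O)C(F)(F)F.C[CH:4]=[CH2:2]>>C[N:5]1[N:8](C)[N:7](C(=O)C(F)(F)F)[C@@H:4](C)[CH2:2]1`

The pair shown is made of two reactions of a single class: from left to right as drawn, a 1,3-dipolar cycloaddition of an azimine to an alkene each time.

The single change between the two structures is the group on C4: the methoxymethyl member carries a methoxymethyl group there, and the methyl member carries a methyl group. On the left-hand side of each reaction stand two molecules. One is the azimine, a chain of three nitrogen atoms, N5, N8 and N7, with a methyl group on N5, a methyl group on N8 and a trifluoroacetyl group on N7; N8 bears a formal positive charge and N7 a formal negative charge. The other is an alkene, in which the terminal methylene carbon C2 is doubly bonded to C4. On the right-hand side of each reaction stands one molecule, a saturated five-membered ring of C2, C4, N7, N8 and N5, and the formal charges are gone. The right-hand side has two bonds that the left-hand side lacks: N5-C2 forms and N7-C4 forms. C2-C4 drops to a single bond, and N5-N8 drops to a single bond. The changed group stands on C4 on both sides, so it sits directly on an atom whose bonds change: on an alkene carbon at the left, on a ring carbon bonded to N7 at the right. In the methoxymethyl member a methylene carbon is attached to C4, and the oxygen stands two bonds from C4; in the methyl member the group is a single carbon on C4.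

Both reaction energies are defined alike: the difference between the separate, relaxed molecules of the two sides, with the left-hand side subtracted; only the medium changes; the reaction energies stay electronic and at B3LYP-D3(BJ)/def2-SVP; in the solvent model no structure is relaxed again: reactants and products stand as optimised in the gas phase; two reaction energies within 1.0 kcal/mol of each other are too close to call; otherwise the more negative one is named as the lower.

Taken in the gas phase, the reaction energy is -51.5 kcal/mol in the methoxymethyl member's case and -49.9 kcal/mol in the methyl member's; the methoxymethyl member's reaction energy is the lower of the two, by 1.6 kcal/mol.

The methoxymethyl member's reaction energy in a conductor-like polarizable continuum model of acetonitrile amounts to -43.7 kcal/mol, the methyl member's to -43.1 kcal/mol; neither is named as the lower, since 0.6 kcal/mol is too close to call.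

On paper, the methyl member's reaction forwards and the methoxymethyl member's backwards add up to an exchange, whose energy is the methyl member's reaction energy less the methoxymethyl member's.

On going from the gas phase to the conductor-like model of acetonitrile the reaction energy of the methoxymethyl member shifts by +7.8 kcal/mol, the one of the methyl member by +6.8 kcal/mol; the difference between the two changes by 1.0 kcal/mol, from +1.6 kcal/mol to +0.6 kcal/mol.

For this class the count runs over 289 pairs, which draw on 214 reactions: by size, reaction energies shift by 6.1 kcal/mol in the median and differences change by 1.0 kcal/mol; eight in ten differences change by no more than 1.7 kcal/mol; of 224 pairs with a lower member in the gas phase, that member is still the lower in the conductor-like model of acetonitrile in 193, the other one in 1, and the call is too close in 30; this pair was itself counted.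

Given a further pair from this class, the difference in the gas phase serves as the estimate in the conductor-like model of acetonitrile, to within 1.7 kcal/mol eight times out of ten; of the 224 ranked pairs the ranking survives in 193; single reaction energies are shifted at least twice as much, 6.1 kcal/mol against 1.0 kcal/mol in the median; what is measured is the change of medium, not the error of the continuum model.

This pair's own difference changes by 1.0 kcal/mol between the two settings, within the rule's 1.7 kcal/mol; in the gas phase the lower reaction energy belongs to the methoxymethyl member; in the conductor-like model of acetonitrile the call is too close.

How often such an estimate holds was counted on some computed cases of the class; for further cases it may hold less often.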